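`O/[CH:9]=[CH:8]/O.N[CH:7]=[O:1]`

Two bonds have to be made, C7-C9 and O1-C8, and no bond is broken outright. The partners are `O/[CH:9]=[CH:8]/O`, a carbon-carbon double bond with a hydroxyl group on each carbon, and `N[CH:7]=[O:1]`, a carbonyl group whose carbon C7 carries an amino group. In the product `N[CH:7]1[O:1][CH:8](O)[CH:9]1O` the carbonyl carbon is joined to C9 and the carbonyl oxygen to C8. C8-C9 drops to a single bond, and C7-O1 drops to a single bond as well. The product as drawn holds a ring of three carbons and one oxygen; the amino group and both hydroxyl groups remain on the carbons that bore them at the start. At the saddle point the reacting atoms C7, O1, C8 and C9 form a ring of four atoms.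

The saddle point and the minima on both sides of it were optimised at B3LYP-D3(BJ)/def2-SVP in the gas phase. Each further level enters as a single-point energy on those same structures. Two questions are then open. How high is the barrier to this ring closure at the level of the geometries? By how much does the number differ once the same structures are evaluated at each of the other levels?

A convention is needed for the energies: barriers are counted from the separated molecules; unless something else is named they are given in electronic energy, in the gas phase, at B3LYP-D3(BJ)/def2-SVP. For the level of the geometries itself, the calculation finds a barrier of 47.2 kcal/mol in electronic energy above the separated molecules at B3LYP-D3(BJ)/def2-SVP in the gas phase.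

The nearest level by name keeps the basis set and leaves out the dispersion term. The single points there yield a barrier of 52.0 kcal/mol in electronic energy above the separated molecules at B3LYP/def2-SVP//B3LYP-D3(BJ)/def2-SVP in the gas phase. As for the shift, set against B3LYP-D3(BJ)/def2-SVP, B3LYP/def2-SVP//B3LYP-D3(BJ)/def2-SVP raises the barrier, counted from the separated molecules, by 4.8 kcal/mol, both in electronic energy in the gas phase.

The two remaining levels share another basis set, and each takes another functional. With the first of them the same structures give a barrier of 49.5 kcal/mol in electronic energy above the separated molecules at M06-2X/def2-TZVP//B3LYP-D3(BJ)/def2-SVP in the gas phase. In the comparison with the starting value, set against B3LYP-D3(BJ)/def2-SVP, M06-2X/def2-TZVP//B3LYP-D3(BJ)/def2-SVP raises the barrier, counted from the separated molecules, by 2.3 kcal/mol, both in electronic energy in the gas phase.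

The second of them assigns this saddle point a barrier of 48.0 kcal/mol in electronic energy above the separated molecules at ωB97M-V/def2-TZVP//B3LYP-D3(BJ)/def2-SVP in the gas phase. Here, set against B3LYP-D3(BJ)/def2-SVP, ωB97M-V/def2-TZVP//B3LYP-D3(BJ)/def2-SVP moves the barrier, counted from the separated molecules, by 0.9 kcal/mol, which counts as about the same, both in electronic energy in the gas phase.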